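The moving part in each case is one single bond between aromatic rings, and everything else rides along with it. Molecule A is `CC(C)(O)CNC(=O)c1cc(NC(=O)c2c(Cl)c[c:8]([F:1])[c:6](-[c:2]3[c:3]([F:5])ccc[n:7]3)[cH:4]2)n(-c2ccccc2)n1`. Its bond C6-C2 joins a benzene ring, which also carries a chlorine and the carbonyl carbon of an amide, to a pyridine ring whose nitrogen is N7. Beyond that amide lie a pyrazole ring with a phenyl group on nitrogen, a second amide, and a chain ending in a tertiary alcohol. Molecule B is `CO[c:15]1ccc(F)[cH:16][c:13]1-[c:14]1[c:10]2[cH:11]c(C3=CCN([C@H]4CC[C@@H](CC(=O)O)CC4)CC3)[nH]c2nc[c:17]1F`. Its bond C14-C13 joins a benzene ring, which also carries a fluorine on the carbon next to C16, to the pyridine ring of a fused pyrrolopyridine. Beyond that fused system lie a nitrogen ring with one carbon-carbon double bond, a cyclohexane ring and an acetic acid side chain.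

The two axes share a benzene ring on one side and a nitrogen-containing ring on the other, and each benzene ring keeps a hydrogen on one flank. They part in the nitrogen ring: in molecule A the ring nitrogen sits directly beside the axis, whereas in molecule B the ring nitrogen lies away from it and a fused pyrrole ring occupies that flank.

In each the step is a biaryl-type turn through the plane. Energies are electronic, for the gas phase, and a barrier counts from the starting minimum. OrbMol v2 is a neural network potential trained on ωB97M-V/def2-TZVPD energies and forces; each barrier comes from one starting conformer only. One saddle point was located for each; other ways were not computed.

Which atoms meet as the rings of molecule A pass through the plane? Around C6-C2 of molecule A, C8 bears a fluorine, C4 bears a hydrogen, C3 bears a fluorine and N7 is bare. In the flat form of molecule A C8 lines up with N7, and C4 with C3. In the form it leaves the angle between the two ring planes of molecule A is about 50°, at the transition state 1°, in the form it reaches about 50°. The torsion angle C8-C6-C2-C3 of molecule A is 180° at the transition state. F1···N7 of molecule A at 2.60 Å is the closest contact on its side at the transition state, and at the transition state H4···F5 of molecule A is down to 2.03 Å. In the form it leaves C6-C2 of molecule A is 1.48 Å, at the transition state 1.49 Å, in the form it reaches 1.48 Å, while in the form it leaves the angle C6-C2-N7 of molecule A is 118°, at the transition state 117°, in the form it reaches 118°. 0.5 kcal/mol parts the two ends of molecule A, which count as level. For this passage the calculation gives a saddle point 4.6 kcal/mol above the start for molecule A.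

What stands on each flank in molecule B, and which atoms face each other in its passage? Of the four atoms beside the axis of molecule B, C15 bears a methoxy group, C16 bears a hydrogen, C10 belongs to a fused ring and C17 bears a fluorine. At the transition state C10 of molecule B faces C16 and C17 faces C15. The hydrogen H11 belongs to the pyrrole carbon bonded to C10, one atom out from the flank, and H16 sits on C16. H11···H16 of molecule B closes to 1.71 Å at the transition state. The twist about C14-C13 of molecule B goes from about 60° in the form it leaves to 2° at the transition state and to about 60° in the form it reaches. Start and end of molecule B differ by 0.0 kcal/mol and count as level. The same treatment locates a saddle point 19.3 kcal/mol above the start for molecule B.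

Which of the two pays the higher price for crossing the plane? Molecule B has the higher barrier, 14.7 kcal/mol above that of molecule A. They differ far from the moving part too, and the numbers hold all of it.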